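`O=[c:7]1[o:6][c:2](-c2ccccc2)[n:5][n:8]1-c1ccncc1`

Two bonds have to break here, C2-O6 and N8-C7; find them in the drawing: `O=[c:7]1[o:6][c:2](-c2ccccc2)[n:5][n:8]1-c1ccncc1>>O=[C:7]=[O:6].c1ccc([C:2]#[N+:5][N-:8]c2ccncc2)cc1`. The step drawn here, read from left to right, is a loss of carbon dioxide from a 1,3,4-oxadiazol-2(3H)-one to a nitrile imine. What do you have on the left? One molecule, `O=[c:7]1[o:6][c:2](-c2ccccc2)[n:5][n:8]1-c1ccncc1`, built around a ring of five atoms: two carbons, two nitrogens and one oxygen. Now, what sits at the reacting atoms? C2 bears a phenyl group. N8 bears a pyridine ring, attached through the ring carbon opposite that ring's own nitrogen. C7 carries a carbonyl oxygen, which has no label in the drawing. O6 is the ring oxygen, bonded to C2 on one side and to C7 on the other, and it is the bond to C7 that stays. And what do you have on the right? Two molecules. One is `O=[C:7]=[O:6]`, made up of C7, O6 and the unlabelled oxygen. The other is `[C:2](#[N+:5][N-:8]c1ccncc1)c1ccccc1`, an open chain of C2, N5 and N8, with the phenyl group at one end and the pyridine ring at the other. Which bonds are new? Between atoms that were apart, none. Look instead at the atoms that stay joined. C7-O6 rises to a double bond. C2-N5 is drawn as a triple bond on the product side. N5 now has a formal plus charge, and N8 has a formal minus charge.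

The class is one in which one molecule becomes two; geometries, harmonic frequencies and energies are all computed at B3LYP-D3(BJ)/def2-SVP in the gas phase; both reaction energies are taken between the separate, relaxed molecules of the two sides, the reactant side's energy being taken off the product side's; 298.15 K, every species an ideal gas at 1 atm. This step has an electronic reaction energy of 42.7 kcal/mol; in free energy it stands at 26.1 kcal/mol: a correction of -16.6 kcal/mol. By itself the entropy term is -14.1 kcal/mol: each of the two products has translation and rotation of its own, where the one reactant had a single share; beside the entropy term stands -2.5 kcal/mol of zero-point energy and thermal enthalpy. Whatever the class, over 8,144 computed steps in which one molecule becomes two, the largest with 24 non-hydrogen atoms, the median correction is -15.1 kcal/mol, four in five from -17.1 kcal/mol to -13.3 kcal/mol; for a step whose class is not counted, that gives: electronic reaction energy less 15.1 kcal/mol, margin 2.0 kcal/mol. That margin comes from the steps counted, most of which lose a small molecule, and does not hold for every class: many steps that split a molecule take off about 18 kcal/mol. For the 111 steps counted in this class alone the correction has a median of -16.4 kcal/mol and spans -16.9 kcal/mol to -15.7 kcal/mol in four cases of five; the step told here stands inside that range. With the class known, take 16.4 kcal/mol off a further step's electronic reaction energy to get the one in free energy, with a margin of 0.7 kcal/mol, that range's farthest reach from its median; such a margin covers the correction alone and says nothing of how accurate either reaction energy is. Worked on this step, the rule by the count of molecules gives 27.6 kcal/mol; computed: 26.1 kcal/mol; 1.5 kcal/mol apart, inside the count's margin of 2.0 kcal/mol. The class's rule on this step: 42.7 kcal/mol less 16.4 kcal/mol gives 26.3 kcal/mol, 0.2 kcal/mol from the computed 26.1 kcal/mol, inside the class's margin of 0.7 kcal/mol; here the class's rule comes nearer.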